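Student: Which bonds have to be made and broken in this step, and between which labelled atoms?

Tutor: Read them off the reaction as drawn: `C[C:8]#[N+:2][CH2-:3].CS[C:7](C)=[CH2:1]>>CS[C@@:7]1(C)[CH2:3][N:2]=[C:8](C)[CH2:1]1`. The step drawn here, read from left to right, is a 1,3-dipolar cycloaddition of a nitrile ylide to an alkene. C8-C1 and C3-C7 are the two bonds that form, and no bond breaks. The ylide is a chain of three heavy atoms, C8, N2 and C3: C8 carries a methyl group and a triple bond to N2, which bears a formal positive charge, and C3 is a methylene end with a formal negative charge. In the alkene, C7 holds a methyl group and a methylthio group, and C1 is the methylene end. C1-C7 drops to a single bond. N2 and C8 stand joined by a double bond in the product, a five-membered ring of C7, C3, N2, C8 and C1, where C7 is drawn as a stereocentre.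

Nothing was optimised in a solvent model: the gas-phase geometries are kept, and the energy in such a model is computed on them as they are; as its zero a barrier has the separated molecules; the barriers told here are electronic energies, all at B3LYP-D3(BJ)/def2-SVP. This step's barrier stands at 3.5 kcal/mol in the gas phase and at 4.4 kcal/mol in a conductor-like polarizable continuum model of toluene; that makes a shift of +0.9 kcal/mol. In the class as counted, 166 steps, the barrier shifts by a median of +1.0 kcal/mol, in eight of ten steps by +0.5 kcal/mol to +1.5 kcal/mol; this step is one of the counted; it lies within that span. For a further step that belongs to this class, add 1.0 kcal/mol to its barrier in the gas phase to estimate the one in the conductor-like model of toluene, plus or minus 0.5 kcal/mol (so far does the span reach from its median); such a margin leaves the continuum model's own error aside. For the step at hand, 3.5 kcal/mol plus 1.0 kcal/mol gives 4.5 kcal/mol, beside 4.4 kcal/mol computed in the conductor-like model of toluene; the two lie 0.1 kcal/mol apart, inside the margin; with nothing added the gap would be 0.9 kcal/mol.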